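The question is how high the barrier of the step `N[C:2](=[NH:8])[NH2:7].C[C:6](C#N)=[CH2:4]>>[H]/[N:7]=[C:2](\N)[NH:8][C:6](C)(C#N)[CH3:4]` lies, and how far that number differs from one level of theory to another.

In the guanidine, C2 carries an amino group, a double bond to N8 and a single bond to N7, and N7 holds H7 and a second hydrogen. In the alkene partner, C6 carries a methyl group and a cyano group, and its double bond runs to the methylene end C4. In the product, N8 is bonded to C6, the former H7 is bonded to C4, which is now a methyl group, and N7 keeps one hydrogen. So the two molecules are joined at N8 and C6 while a hydrogen passes from N7 to C4. Two bonds form, C6-N8 and C4-H7, and N7-H7 breaks. Within the guanidine unit, C2-N7 rises to a double bond and C2-N8 drops to a single bond, and in the alkene partner C6-C4 drops to a single bond. The amino group, the cyano group and the methyl group on C6 keep their bonds. At the saddle point the reacting atoms C2, N7, H7, C4, C6 and N8 form a ring of six atoms.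

The saddle point and the minima on both sides were optimised at B3LYP-D3(BJ)/def2-SVP, and every other level is a single point on those geometries. The level is B3LYP-D3(BJ)/def2-SVP in the gas phase and the energies are given in electronic energy, unless something else is named; a barrier is counted from the separated molecules. What does each other level do to the barrier of this saddle point, in which direction and by how much? And what height does the barrier have at each level?

The level with the same basis set comes first. Going from B3LYP-D3(BJ)/def2-SVP to B3LYP/def2-SVP//B3LYP-D3(BJ)/def2-SVP, in electronic energy in the gas phase, raises the barrier, counted from the separated molecules, by 6.8 kcal/mol. The two remaining levels each bring another functional and another basis set. Taking them in turn, going from B3LYP-D3(BJ)/def2-SVP to M06-2X/def2-TZVP//B3LYP-D3(BJ)/def2-SVP, in electronic energy in the gas phase, raises the barrier, counted from the separated molecules, by 3.3 kcal/mol. For the last level, going from B3LYP-D3(BJ)/def2-SVP to ωB97M-V/def2-TZVP//B3LYP-D3(BJ)/def2-SVP, in electronic energy in the gas phase, raises the barrier, counted from the separated molecules, by 2.5 kcal/mol.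

Now the heights themselves, with the geometry's own level at the head. The step has a barrier of 48.6 kcal/mol in electronic energy above the separated molecules at B3LYP-D3(BJ)/def2-SVP in the gas phase. In the order of the shifts, the calculation gives a barrier of 55.4 kcal/mol in electronic energy above the separated molecules at B3LYP/def2-SVP//B3LYP-D3(BJ)/def2-SVP in the gas phase. The next single point yields a barrier of 51.9 kcal/mol in electronic energy above the separated molecules at M06-2X/def2-TZVP//B3LYP-D3(BJ)/def2-SVP in the gas phase. The last single point yields a barrier of 51.1 kcal/mol in electronic energy above the separated molecules at ωB97M-V/def2-TZVP//B3LYP-D3(BJ)/def2-SVP in the gas phase.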